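How high a barrier does this aryl radical face in closing a ring onto its own allyl group? The step as drawn is `O=C(N(C[CH:1]=[CH2:7])c1[c:8]c(C(F)(F)F)ccc1F)N[C@H](C)c1ccccc1>>FC(F)(F)c1ccc(F)c2[c:8]1[CH2:7][CH:1]CN2C(=O)N[C@H](C)c1ccccc1`. The step is a closure of a six-membered ring by an aryl radical onto an allyl group.

Read from the structures, the radical centre is C8, a ring carbon flanked by the carbon that bears the nitrogen and the carbon that bears the trifluoromethyl group. A fluorine stands on the other side of the nitrogen-bearing carbon. That nitrogen carries the allyl group, in which a methylene links it to C1, and C1 is doubly bonded to the terminal carbon C7. The same nitrogen also carries a carbonyl group, whose second nitrogen bears the phenylethyl group. One bond forms, C7-C8, and none breaks. C7-C1 becomes a single bond, and in the product as drawn the radical centre is C1. The new ring holds C8, C7, C1, the methylene, the nitrogen and the aryl carbon next to C8.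

How far apart are C7 and C8 in the transition state, and how does C7-C1 there compare with the double bond of the reactant? The computed geometries give C7-C1 of length 1.33 Å at the reactant end of the path. Next comes C7-C8 at 2.38 Å at the saddle, beside C7-C1 measuring 1.34 Å at the saddle point. The ring-closed structure has C7-C8 of length 1.51 Å at the path's product end and C7-C1 at 1.49 Å at the end of the path.

How high, then, is the climb, and where does the step finish? For the energies, numbers mean gas-phase electronic energy, measured from the path's first minimum. The source of both geometries and energies is a neural network potential, OrbMol v2. The computation gives a 2.0 kcal/mol barrier. The ring closure comes with a -40.2 kcal/mol reaction energy from one end of the path to the other. The barrier belongs to one initial conformer. The potential stands in for ωB97M-V/def2-TZVPD.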